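At the saddle point of this ring closure, has one new bond come further than the other? A sceptic starts with the drawing, which is all there is to go on: `[CH2:6]=[S+:5][O-:9].CC(=O)c1ccc([C:7]#[CH:1])cc1>>CC(=O)c1ccc([C:7]2=[CH:1][O:9][S:5][CH2:6]2)cc1`. As drawn, from left to right, this step is a 1,3-dipolar cycloaddition of a sulfine (a thiocarbonyl oxide) to an alkyne. Partner A is `[CH2:6]=[S+:5][O-:9]`, which bears S5, C6 and O9, and partner B is `[CH:1]#[C:7]c1ccc(C(C)=O)cc1`, which bears C1 and C7.

Look at what is bonded to what. In partner A, S5 stands between C6 and O9, with a formal plus charge on sulfur and a formal minus charge on oxygen. In partner B, C1 bears a hydrogen, and C7 bears a benzene ring whose para position holds an acetyl group. The drawing fixes the connections: C6-C7 forms and O9-C1 forms, and the product holds a ring of five atoms. C6-S5 drops to a single bond. C7-C1 is triple on the left and double on the right, and S5-O9 is drawn single on both sides.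

A drawing of the two ends leaves the saddle point open. How long are the new bonds there? At the saddle point the reacting atoms form a ring of five atoms, and the optimised structure has lengths of 2.32 Å for C6-C7 and 2.01 Å for O9-C1 at the transition state. Two distances between different pairs of atoms need a common measure: how far has each bond moved toward its product bond order? Here bond orders are Wiberg bond orders in the IAO basis and charges are IAO charges, at B3LYP-D3(BJ)/def2-SVP. In the calculation, C6-C7 has covered 29% of the way to its product bond order at the transition state, and O9-C1 has covered 32% of the way to its product bond order. At the transition state, O9-C1 and C6-C7 are about equally far along.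

What has become of the bonds that were already there? The same structure has a C6-S5 bond order of 1.43 at the transition state, a C7-C1 bond order of 2.42 and an S5-O9 bond order of 1.14. Where does this point lie between the two ends? The saddle point is early, and along the path the bonds change in one stage.

Does the motion across the saddle involve both new bonds? The structure has a single imaginary frequency of 493i cm-1. C6-C7 makes up 53% of the stretching of the two forming bonds in the imaginary mode, and O9-C1 makes up 47% of the stretching of the two forming bonds in the imaginary mode.

Which partner gives electrons? The frontier orbitals offer one measure. The gap from the HOMO of partner A to the LUMO of partner B at B3LYP-D3(BJ)/def2-SVP, 5.1 eV, is larger than the gap from the HOMO of partner B to the LUMO of partner A at B3LYP-D3(BJ)/def2-SVP, 4.5 eV. Another measure is the charge on each partner, and the saddle point carries a net charge of 0.00 e on partner A at the transition state and a net charge of 0.00 e on partner B at the transition state.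

Now the energies: what follows is free energy (harmonic, 1 atm) at ωB97M-V/def2-TZVP on geometries from B3LYP-D3(BJ)/def2-SVP in the gas phase wherever nothing else is named, with each barrier counted from the separated molecules. How high is the climb? The calculation gives a barrier in free energy (harmonic, 1 atm) above the separated molecules at ωB97M-V/def2-TZVP//B3LYP-D3(BJ)/def2-SVP in the gas phase that comes to 36.2 kcal/mol.

What does bending each partner into shape cost, in electronic energy? The electronic distortion energy of partner A at B3LYP-D3(BJ)/def2-SVP in the gas phase, 12.1 kcal/mol, is larger than that of partner B, 9.8 kcal/mol. The 12.1 kcal/mol of electronic energy to distort partner A, the 9.8 kcal/mol of electronic energy to distort partner B and the electronic interaction energy of -9.0 kcal/mol between them add up to the barrier of 12.9 kcal/mol in electronic energy above the separated molecules at B3LYP-D3(BJ)/def2-SVP in the gas phase.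

Where does the step end? It closes with a reaction energy in free energy (harmonic, 1 atm) between the separate, relaxed molecules of the two sides at ωB97M-V/def2-TZVP//B3LYP-D3(BJ)/def2-SVP in the gas phase that comes to -34.4 kcal/mol.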